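Let us start with what stands on the whiteboard. The reactant is `N/[C:4]([N+:2]#[C:8][O-])=[CH:9]\O`. C4 carries an amino group and the nitrogen N2, and it is doubly bonded to C9. C9 carries a hydroxyl group and one hydrogen. N2 has a formal positive charge and is drawn with a triple bond to C8, and C8 carries an oxygen with a formal negative charge. The product is `N[C:4]1=[N:2][C:8](=O)[CH:9]1O`, a ring of four atoms made of C4, N2, C8 and C9, with a carbonyl group at C8.

Now we read off the changes. C9-C8 forms, and that closes the ring. C4-C9 drops to a single bond. C4-N2 rises to a double bond. N2-C8 drops from a triple bond to a single bond, and the bond from C8 to its oxygen rises to a double bond. At the saddle point the reacting atoms form a ring of four atoms.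

We need a convention at this stage: barriers are counted from the minimum at the reactant end of the path; unless something else is named they are given in electronic energy, in the gas phase, at B3LYP-D3(BJ)/def2-SVP. The saddle point and the minima on both sides were optimised at that level, and every other level is a single point on those geometries.

Our questions are these. How high is the climb to the saddle point? How much does that number move when we change the level? What does the dispersion term do to it?

We take the shifts to begin with, going through the levels one by one. On the dispersion term, at B3LYP-D3(BJ)/def2-SVP, in electronic energy, the D3(BJ) dispersion term moves the barrier, counted from the minimum at the reactant end of the path, by 0.4 kcal/mol, which counts as about the same. Next we change both method and basis set: set against B3LYP-D3(BJ)/def2-SVP, M06-2X/def2-TZVP//B3LYP-D3(BJ)/def2-SVP moves the barrier, counted from the minimum at the reactant end of the path, by 0.5 kcal/mol, which counts as about the same, both in electronic energy in the gas phase. Then comes the remaining level: set against B3LYP-D3(BJ)/def2-SVP, ωB97M-V/def2-TZVP//B3LYP-D3(BJ)/def2-SVP lowers the barrier, counted from the minimum at the reactant end of the path, by 2.3 kcal/mol, both in electronic energy in the gas phase.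

With the shifts on the board we write the barriers themselves beside them, in the same order. The calculation gives them as follows for this ring closure: the barrier in electronic energy above the minimum at the reactant end of the path in the gas phase, always with the saddle point and the minima on both sides as optimised at B3LYP-D3(BJ)/def2-SVP, comes to 26.9 kcal/mol at B3LYP-D3(BJ)/def2-SVP, 27.3 kcal/mol at B3LYP/def2-SVP, 27.4 kcal/mol at M06-2X/def2-TZVP and 24.6 kcal/mol at ωB97M-V/def2-TZVP.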